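Start with the groups on the reacting atoms, and keep the reaction in view: `COC(=O)C[C:1]#[N+:3][S-:5].C/[CH:9]=[CH:7]\C=O>>COC(=O)C[C:1]1=[N:3][S:5][C@@H:7](C=O)[C@H:9]1C`. What sits on the left-hand partner? You see a chain of three atoms, C1, N3 and S5, with a triple bond between C1 and N3, a formal plus charge on N3 and a formal minus charge on S5. C1 carries a methylene group, and that methylene carries a methyl ester group. What sits on the other partner? You see a carbon-carbon double bond, C9-C7, with a methyl group on C9 and a formyl group on C7, and as drawn these two groups stand on the same side of the double bond. Each of the two alkene carbons also keeps one hydrogen.

Which atoms meet? The chain offers its two ends, C1 and S5, and the alkene offers C9 and C7. Read the product and you find C1 bonded to C9 and S5 bonded to C7. Now count round the ring of the product: C1, N3, S5, C7, C9, five atoms. So two new bonds form, C1-C9 and S5-C7. C1-N3 drops to a double bond, which stands inside the ring, and C9-C7 drops to a single bond. The formal charges of the left-hand partner are gone in the product as drawn. And the groups? The methyl group stays on C9, the formyl group stays on C7, and the ester arm hangs from C1, outside the ring. C7 and C9 are both stereocentres in the product as drawn. The transition state of this step has the formyl group turned s-cis to the reacting double bond, C9-C7. How high is the barrier to reach it?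

Each number in a solvent rests on single points at the gas-phase geometries, in electronic energy at B3LYP-D3(BJ)/def2-SVP, and is set against the gas phase; the barrier is counted from the complex of the two partners; up to 0.5 kcal/mol counts as about the same. The calculation arrives at a barrier of 11.4 kcal/mol in the gas phase. With the conductor-like model, acetonitrile lowers the barrier by 0.6 kcal/mol; toluene lowers it by 0.2 kcal/mol: the second counts as about the same as in the gas phase. With SMD, acetonitrile lowers the barrier by 0.3 kcal/mol; toluene raises it by 0.3 kcal/mol: both count as about the same as in the gas phase. The conductor-like model and SMD lie within 0.5 kcal/mol of each other in the barrier, for each solvent. Charges are IAO charges. The labelled atoms are C1, N3 and S5 of the chain and C7 and C9 of the alkene; at them C1-C9 and S5-C7 form, C1-N3 drops to a double bond and C9-C7 drops to a single bond. At the transition state the labelled atoms bear about as much charge, signs aside, as at the reactant end of the path. Take 100 steps computed alike whose labelled atoms bear about as much charge, signs aside, at the transition state: acetonitrile in the conductor-like model lowers the barrier in 48 of them, leaves it about the same in 35 and raises it in 17; this step is among the 48 with the lower barrier; in SMD acetonitrile leaves this step's barrier about the same.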